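`CC(=O)OC[C:3]1=[N:4][C@H:5](C)[CH2:9]1`

Start with what the drawing offers. The ring has four atoms: C3, N4, C5 and C9. C3 is the imine carbon, doubly bonded to N4, and it carries a methylene arm that leads through oxygen to an acetate ester. C5 carries a methyl group and one hydrogen, and C9 is a plain ring methylene joining C5 to C3. So the methyl group stands on one end of the ring bond C9-C5, and the ester arm stands on C3, the neighbour of the other end. The step as drawn is `CC(=O)OC[C:3]1=[N:4][C@H:5](C)[CH2:9]1>>CC(=O)OC[C:3](/[N:4]=[CH:5]\C)=[CH2:9]`.

The step drawn here, read from left to right, is a four-electron ring opening of a 1-azetine.

Reading across the arrow, C9-C5 breaks and the ring is lost. C9-C3 rises to a double bond, which leaves C9 as a terminal methylene. N4-C5 also rises to a double bond, and C3-N4 drops to a single bond. The ester arm stays on C3 and the methyl group stays on C5, so the product is an open chain with nitrogen in its middle.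

The saddle point of this opening and the minima on both sides were optimised at B3LYP-D3(BJ)/def2-SVP. Two other levels then appear as single points on those same structures. How high is the saddle point above the ring? Where does the open chain end up relative to the ring? And how far do those two numbers differ from one level to the next?

What follows is electronic energy at B3LYP-D3(BJ)/def2-SVP in the gas phase, with each barrier counted from the reactant at its lowest located minimum, wherever nothing else is named. The opening of the ring faces a 36.4 kcal/mol barrier at B3LYP-D3(BJ)/def2-SVP in the gas phase, in electronic energy, above the reactant at its lowest located minimum. For the step as a whole, the calculation arrives at a -5.8 kcal/mol reaction energy at B3LYP-D3(BJ)/def2-SVP in the gas phase, in electronic energy, between the reactant and the product, each at its lowest located minimum.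

Now the first single point on those structures. Here the ring opening faces a 42.0 kcal/mol barrier at ωB97X-D/def2-SVP//B3LYP-D3(BJ)/def2-SVP in the gas phase, in electronic energy, above the reactant at its lowest located minimum. The step as a whole comes out as a -0.7 kcal/mol reaction energy at ωB97X-D/def2-SVP//B3LYP-D3(BJ)/def2-SVP in the gas phase, in electronic energy, between the reactant and the product, each at its lowest located minimum. What is the shift in the barrier? With B3LYP-D3(BJ)/def2-SVP as the reference, ωB97X-D/def2-SVP//B3LYP-D3(BJ)/def2-SVP gives a barrier, counted from the reactant at its lowest located minimum, that is 5.6 kcal/mol higher, in electronic energy in the gas phase.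

The second single point uses the same saddle point and the same two minima. The ring opening now shows a 40.0 kcal/mol barrier at ωB97M-V/def2-TZVP//B3LYP-D3(BJ)/def2-SVP in the gas phase, in electronic energy, above the reactant at its lowest located minimum. From ring to open chain, this single point yields a -1.6 kcal/mol reaction energy at ωB97M-V/def2-TZVP//B3LYP-D3(BJ)/def2-SVP in the gas phase, in electronic energy, between the reactant and the product, each at its lowest located minimum. And the shift in the barrier here? With B3LYP-D3(BJ)/def2-SVP as the reference, ωB97M-V/def2-TZVP//B3LYP-D3(BJ)/def2-SVP gives a barrier, counted from the reactant at its lowest located minimum, that is 3.6 kcal/mol higher, in electronic energy in the gas phase.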